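Let us start with what is drawn on the board, `O=C[CH2:5][O:7][CH:1]=[O:4]`. C5 is a methylene carbon: it carries H5, it has an aldehyde group as one neighbour, and it is bonded to the ester oxygen O7. On the other side of O7 stands the formyl carbon C1, which bears H1 and is doubly bonded to O4. So two hydrogens, H1 and H5, sit on the two carbons that flank O7.

Now the products: `[C-:1]#[O+:4]`, `[H][H]` and `O=C[CH:5]=[O:7]`. We read the bookkeeping off the drawings. C1-H1 breaks, C5-H5 breaks, and O7-C1 breaks. H5-H1 forms, and that gives the dihydrogen. C5-O7 rises to a double bond, so the carbon that held H5 becomes the second aldehyde carbon of the dialdehyde. What remains of the formyl group is C1 and O4 alone, drawn with a triple bond between them.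

At the saddle point, five of the six named atoms form a ring, and one bond that changes lies outside that ring. Three bonds break in this one step and a single one forms.

What we want to know next is how high the saddle point stands above the reactant minimum, and what the number is when the level changes. Before any energy goes on the board we fix the convention: unless something else is named, an energy here is an electronic energy at B3LYP-D3(BJ)/def2-SVP in the gas phase, and a barrier is counted from the minimum at the reactant end of the path. The saddle point and the minima on both sides of it were optimised there, and every other level is a single point on those geometries.

How high is the barrier at the geometry's own level? For this fragmentation we write down a 70.9 kcal/mol barrier in electronic energy above the minimum at the reactant end of the path at B3LYP-D3(BJ)/def2-SVP in the gas phase. And where does the path end? The product side gives a reaction energy in electronic energy between the minima at the two ends of the path at B3LYP-D3(BJ)/def2-SVP in the gas phase that comes to 44.4 kcal/mol.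

Now we turn to the next level on our list. This version of the calculation has a 72.1 kcal/mol barrier in electronic energy above the minimum at the reactant end of the path at B3LYP/def2-SVP//B3LYP-D3(BJ)/def2-SVP in the gas phase. Put as a difference, at B3LYP-D3(BJ)/def2-SVP, in electronic energy, the D3(BJ) dispersion term lowers the barrier, counted from the minimum at the reactant end of the path, by 1.1 kcal/mol. For the ends of the path it yields a reaction energy in electronic energy between the minima at the two ends of the path at B3LYP/def2-SVP//B3LYP-D3(BJ)/def2-SVP in the gas phase that comes to 43.8 kcal/mol.

The remaining level changes both the density functional and the basis set. Here we find a 73.4 kcal/mol barrier in electronic energy above the minimum at the reactant end of the path at ωB97M-V/def2-TZVP//B3LYP-D3(BJ)/def2-SVP in the gas phase, along with a reaction energy in electronic energy between the minima at the two ends of the path at ωB97M-V/def2-TZVP//B3LYP-D3(BJ)/def2-SVP in the gas phase that comes to 39.2 kcal/mol. What is the shift against the geometry's own level? We note that going from B3LYP-D3(BJ)/def2-SVP to ωB97M-V/def2-TZVP//B3LYP-D3(BJ)/def2-SVP, in electronic energy in the gas phase, raises the barrier, counted from the minimum at the reactant end of the path, by 2.5 kcal/mol.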